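All bonds stay put across this step, and both ends carry one drawing. `c1c([c:4](ccc1F)[NH:6][C:5]([N:2]1[C@H:3](C)CN([C@@H](C)[CH2:7]1)c1cc(C(F)(F)F)c(cc1)C#N)=[O:1])F` I see a six-membered ring with two nitrogens. The moving part is C5-N2, the link from the ring nitrogen N2 to the carbonyl carbon C5. What happens here is a rotation around the carbon-nitrogen bond of a urea. C5 also holds O1 and N6, and N6 carries a difluorophenyl ring. Behind both energies and geometries stands OrbMol v2, a neural network potential. N2 has the ring neighbours C3 and C7, and C3 carries a methyl. In the form it leaves C7 stands on the side of O1, and in the form it reaches C3 does.

The forecaster began from the donation of the N2 lone pair into the carbonyl, reasoning that turning the axis would break it, leaving N2 pyramidal and the bond stretched at the transition state. N6 already fed the same carbonyl, the forecaster judged, so the barrier should sit well below an amide's. The electron-poor difluorophenyl ring, in that thinking, drew on N6 and pushed the barrier up a little. Crowding worked the other way: the methyl on C3 had to sit axial, the ring carbons pressed against O1 and the hydrogen on N6, and twisting relieved part of that. The forecaster also pictured the pyramidal N2 aiming its lone pair at the hydrogen on N6 in the gas phase, a weak contact that favoured a moderate value. C3 and C7 differed only by a methyl, so the forecaster placed the start and end minima close together, with the start level or just ahead, and committed to a figure for the barrier.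

Now I open the calculation. C5-N2 is 1.38 Å in the form it leaves, 1.43 Å in the transition structure and 1.39 Å in the form it reaches. For the axis at the saddle point the forecast came to 1.46 Å, 0.03 Å too long. I turn to the shape around the ring nitrogen. The sum of the three bond angles at N2 is 359° in the form it leaves, about 340° at the transition state and 351° in the form it reaches. The torsion angle O1-C5-N2-C7 moves from about 10° through 63° at the saddle point to about 145°. In the form it leaves the torsion angle O1-C5-N2-C3 is about -160°, at the transition state -69°, in the form it reaches about 0°. At the transition state C7 and C3 straddle the carbonyl plane and lean toward O1. Then I check the rest of the urea. C5-O1 passes from 1.22 Å in the form it leaves to 1.21 Å at the transition state and to 1.22 Å in the form it reaches. In the form it leaves C5-N6 is 1.38 Å, at the saddle point 1.36 Å, in the form it reaches 1.38 Å. In the form it leaves the departure from flat about C5-N6 is about 0°, at the saddle point about 0°, in the form it reaches about 5°. The potential was trained to match ωB97M-V with def2-TZVPD. Next I read the energy. Gas-phase electronic energy is meant, measured from the starting form. The computation gives a barrier of 9.1 kcal/mol. The path was followed from a single initial conformer. End minus start comes to -0.1 kcal/mol, and the two count as level. The guess of 12.0 kcal/mol for the barrier lay 2.9 kcal/mol too high. Only one of the two ways over the top was followed.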